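Let us start from the reaction as drawn: `N#CC[C:7]#[N+:3][S-:6].CC/[CH:5]=[CH:4]/C=O>>CC[C@@H:5]1[C:7](CC#N)=[N:3][S:6][C@H:4]1C=O`. What sits on the reacting atoms? On the left you have a chain of three atoms, C7, N3 and S6. C7 carries a methylene group, and that methylene carries a cyano group. N3 is drawn with a formal plus charge, and S6, at the end of the chain, with a formal minus charge. Now the second molecule. You see a double bond between C5 and C4, drawn trans. C5 carries an ethyl group, C4 carries a formyl group, and each of the two keeps one hydrogen.

As drawn, from left to right, this step is a 1,3-dipolar cycloaddition of a nitrile sulfide to an alkene.

What does that ask of the bonds? Compare the two sides of the drawing. C7-C5 is a new bond, and S6-C4 is a new bond. C7-N3 is drawn triple on the left and double on the right. C5-C4 drops to a single bond. The cyano, formyl and ethyl groups are drawn the same on both sides. The product as drawn holds a five-membered ring. Go round it and you meet C7, N3, S6, C4 and C5, and the drawing fixes the stereochemistry at C5 and C4.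

That leaves some questions for you. How high is the climb from the complex of the two partners? Where on the path does the transition state lie? How many stages does the path have? And where does the product end stand in energy?

Keep two conventions in mind as we walk. Unless something else is named, an energy here is an electronic energy at B3LYP-D3(BJ)/def2-SVP in the gas phase, and a barrier is counted from the complex of the two partners. The bond orders are of Wiberg's kind, in the IAO basis and the charges are IAO charges.

Now follow the path from the reactant end. Take a point on the climb, and look at the two new bonds there, C7-C5 and S6-C4, each with its length and its bond order. 25% into the stretch of the path in which the bonds change, the electronic energy at B3LYP-D3(BJ)/def2-SVP in the gas phase stands at 10.3 kcal/mol above the complex of the two partners; C7-C5 is 2.24 Å long (bond order 0.25), S6-C4 is 2.87 Å long (0.16).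

How high is the top? The computed path has a barrier of 10.4 kcal/mol in electronic energy above the complex of the two partners at B3LYP-D3(BJ)/def2-SVP in the gas phase. Right beside it stands a barrier of 13.0 kcal/mol in electronic energy above the complex of the two partners at ωB97M-V/def2-TZVP//B3LYP-D3(BJ)/def2-SVP in the gas phase.

Where is that top? The transition state comes at 28% of the stretch of the path in which the bonds change. How do you class it? Judged by how far the bond changes have come, the transition state is early. And how many stages? The path has a single stage.

Now move on along the stretch, and look once more at the same two bonds, at their lengths and their bond orders. 98% into the stretch of the path in which the bonds change, the electronic energy at B3LYP-D3(BJ)/def2-SVP in the gas phase stands at 26.5 kcal/mol below the complex of the two partners; C7-C5 is 1.54 Å long (bond order 0.96), S6-C4 is 2.09 Å long (0.83).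

The point at 98% of that stretch is not the path's end: its energy stands 9.2 kcal/mol above the minimum at the product end of the path. The step has a -35.7 kcal/mol reaction energy in electronic energy between the minima at the two ends of the path at B3LYP-D3(BJ)/def2-SVP in the gas phase. For steps of this kind the more reliable ωB97M-V/def2-TZVP puts the reaction energy about 10 kcal/mol lower than B3LYP-D3(BJ)/def2-SVP does, which would make it about -46 kcal/mol for this step.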